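`C[C:4]#[N+:8][O-:3].COB(OC)[C:1]#[CH:5]>>COB(OC)[c:1]1[c:4](C)[n:8][o:3][cH:5]1`

`Cl[C:4]#[N+:8][O-:3].COB(OC)[C:1]#[CH:5]>>COB(OC)[c:1]1[c:4](Cl)[n:8][o:3][cH:5]1`

The two reactions drawn here belong to one class: read from left to right, each is a 1,3-dipolar cycloaddition of a nitrile oxide to an alkyne.

The methyl member and the chloro member differ in a single group: C4 of the nitrile oxide bears a methyl group in the methyl member and a chlorine atom in the chloro member. In each nitrile oxide, C4 is triply bonded to N8, which carries the formal positive charge, and N8 is bonded to O3, which carries the formal negative charge. Both reactions share one alkyne, whose triple bond joins C1 and C5; C1 bears a boron atom with two methoxy groups, and C5 bears a hydrogen atom. Two bonds form, C4-C1 and O3-C5, and no bond of the drawing breaks. C4-N8 and C1-C5, triple in the reactants, stand as ring bonds in the products. The varied group sits directly on a reacting atom: C4 is one end of the new bond C4-C1. Each product is a ring of five atoms, in the sequence C1, C4, N8, O3, C5. That ring carries the boron group on C1, the hydrogen atom on C5, and the methyl group or the chlorine atom on C4.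

For either member a barrier is the height above the separated molecules; the geometries come from B3LYP-D3(BJ)/def2-SVP for both levels; gaps of 1.0 kcal/mol or less are left uncalled; the numbers compared are electronic energies in the gas phase. At M06-2X/def2-TZVP one finds a barrier of 14.9 kcal/mol for the methyl member and of 11.3 kcal/mol for the chloro member; the gap is 3.6 kcal/mol, and the lower barrier is the chloro member's. The methyl member's barrier stands at 11.9 kcal/mol and the chloro member's at 8.1 kcal/mol at ωB97M-V/def2-TZVP; the gap is 3.8 kcal/mol, and the lower barrier is the chloro member's. From M06-2X/def2-TZVP to ωB97M-V/def2-TZVP the methyl member's barrier moves by -3.0 kcal/mol and the chloro member's by -3.2 kcal/mol; the chloro member's barrier less the methyl member's makes a gap of -3.6 kcal/mol before the change and of -3.8 kcal/mol after, a move of 0.2 kcal/mol. Over 245 counted pairs, made of 172 reactions of this class, a barrier's move has a median size of 3.1 kcal/mol, a gap's move one of 0.2 kcal/mol, and eight of ten gaps move by no more than 0.5 kcal/mol; the order that is called at M06-2X/def2-TZVP, in 122 pairs, stands at ωB97M-V/def2-TZVP in 112, is turned round in none and is too close to call in 10; this pair is one of those counted. Should a further pair of this class come up, the gap at M06-2X/def2-TZVP stands for the gap at ωB97M-V/def2-TZVP, give or take 0.5 kcal/mol in eight cases of ten; the barriers themselves move at least twice as far: 3.1 kcal/mol in the median against 0.2 kcal/mol; none of these numbers says how accurate either level is. This pair's gap moves by 0.2 kcal/mol, within the allowance of 0.5 kcal/mol; the pair's order holds: the chloro member has the lower barrier at M06-2X/def2-TZVP and at ωB97M-V/def2-TZVP.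

How often such an estimate holds was counted on some computed cases of the class; for further cases it may hold less often.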